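I read the starting molecules one after the other: the first reaction's `CC1O[C:3](C)(C)[C:12]1(O)[OH:9]`, then the second reaction's `N[C:2]1=[CH:4]CN(O)[CH:5]=[CH:10]1`.

I take the first molecule now. Its core is a ring of four atoms: one oxygen and three carbons. C3 is bonded to the ring oxygen and carries two methyl groups. C12 is bonded to C3 and carries two hydroxyl groups. One of them is O9 with H9 on it. The fourth ring atom carries a methyl group and a hydrogen, and it links C12 back to the ring oxygen. Hydrogens sit on the methyl groups, on that ring carbon and on both hydroxyl oxygens. Every carbon in this molecule is saturated. I see no double bond anywhere.

Now the second molecule. Its core is a ring of six atoms: five carbons and one nitrogen. The nitrogen carries a hydroxyl group. C2 carries an amino group. C5 is bonded to the nitrogen. A methylene group joins the nitrogen to C4. The four labelled carbons run in a row, C5, C10, C2, C4, with double bonds at C5-C10 and C2-C4. C5 and C4 are the two ends of that row. Hydrogens here sit on the amino group, on the hydroxyl group, on the methylene group and on C4, C5 and C10.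

Where does the first reaction go? It ends at `CC(O[CH:3](C)C)[C:12](O)=[O:9]`. I compare the labels. H9 has left O9 and now sits on C3. So O9-H9 breaks. C3-H9 forms. C3 and C12 are apart in the product. So C3-C12 breaks, and the ring opens. C12-O9 rises to a double bond. C12 now heads a carboxylic acid group, with O9 as its carbonyl oxygen and the other hydroxyl group still in place. C3 keeps its two methyl groups and its bond to the oxygen, and with the former H9 on it, it is now an isopropyl group. The old ring oxygen is an ether oxygen in an open chain. The reacting atoms C3, C12, O9 and H9 form a ring of four atoms at the transition state.

The second reaction ends at `N[C:2]1=[CH:10][CH:5]2N(O)C[CH:4]12`. Again I compare the labels. C5-C4 forms between the two ends of the row. C2-C4 drops to a single bond. C5-C10 drops to a single bond. C2-C10 rises to a double bond. The product has two rings of four atoms, and they share the bond between C5 and C4. One ring is all carbon: C2, C10, C5, C4. The other ring runs through C5, the nitrogen, the methylene group and C4. The amino group stays on C2, and the hydroxyl group stays on the nitrogen. Every hydrogen stays on its atom. The reacting atoms C5, C10, C2 and C4 also form a ring of four atoms at the transition state.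

I lay the two side by side. Each starts from a ring. The first reaction ends as an open chain, and the second ends with two rings. A carbon-carbon bond breaks in the first reaction, and a carbon-carbon bond forms in the second. The first molecule starts with no double bond and its product has one. The second molecule starts with two double bonds and its product has one. Nitrogen appears in the second reaction alone.

I check the ends of the changing bonds, and one or more of the bonds that form or break in the first reaction end at a hydrogen atom, in the second reaction none does; both start from one molecule and end as one; the two are paired because their electronic barriers lie within 5.0 kcal/mol, their heavy atoms within three, they share no molecule and are not of one class.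

I keep both drawings before me: an open chain with a new acid group, and two rings of four atoms sharing a bond.

Each barrier is counted from the minimum at the reactant end of the path; all stand at ωB97M-V/def2-TZVP on geometries from B3LYP-D3(BJ)/def2-SVP in the gas phase. Zero-point and thermal terms come from a frequency calculation at B3LYP-D3(BJ)/def2-SVP, at 298.15 K.

For the first reaction, in kcal/mol: 67.7 in electronic energy, 63.9 with zero-point energy, 63.7 as an enthalpy, 63.8 as a free energy (harmonic, 1 atm), 63.8 as a free energy (low modes after Grimme, 1 M).

For the second reaction, in kcal/mol: 67.9 in electronic energy, 65.7 with zero-point energy, 65.5 as an enthalpy, 65.8 as a free energy (harmonic, 1 atm), 65.8 as a free energy (low modes after Grimme, 1 M).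

A move of the standard state from 1 atm to 1 M changes neither free-energy barrier: one species goes in and one saddle point comes out in each reaction. Apart from the standard state, the last step moves the first reaction's barrier by 0.0 and the second's by 0.0 kcal/mol: the low modes' treatment after Grimme.

In electronic energy the two barriers lie within 1.0 kcal/mol of each other; in free energy (low modes after Grimme, 1 M) the second reaction's is the higher by 2.0 kcal/mol. Step by step, the first reaction's barrier less the second's changes by -1.6 with zero-point energy, by 0.0 on the way to enthalpy, by -0.2 on the way to free energy and by 0.0 kcal/mol in the last step: together -1.8 kcal/mol, from -0.2 kcal/mol in electronic energy to -2.0 kcal/mol in free energy (low modes after Grimme, 1 M); a plus raises the first reaction's barrier against the second's. The largest of the four parts is that of zero-point energy; among pairs of this kind (a hydrogen at the changing bonds in one reaction alone; both from one molecule to one) chosen as this one is, computed alike, in which one step leads at all, it is that step in 74 of every 100. Adding zero-point energy moves the first reaction's barrier by -3.8 and the second reaction's by -2.2 kcal/mol: the first reaction's step is the lower.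

In the drawing O9-H9 breaks at a hydroxyl group on C12, a ring carbon bonded to C3.

Before anything changes the first reaction has twelve bonds to hydrogen as drawn, the second eight. Above 2,500 cm-1 the first reaction has twelve modes in the reactant and eleven at the saddle point, the second eight and eight; in both the first count equals the number of bonds to hydrogen atoms; O9-H9, the one bond to hydrogen that breaks in the first reaction, stands beside one such mode that is missing at its saddle point; the second reaction has no bond to hydrogen that breaks and keeps every such mode. The modes above 2,500 cm-1 move the first reaction's barrier by -5.7 and the second's by +0.1 kcal/mol: the first reaction's part is the lower; all other modes together move the first's by +1.9 and the second's by -2.3 kcal/mol.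

As in 79 of 100 pairs of this kind, the reaction with a hydrogen among the atoms whose bonds form or break has the lower zero-point step; this share is counted over all pairs of the kind, and asks only which zero-point step is the lower.

The modes above 2,500 cm-1 are the stretches of the bonds to hydrogen; in the first reaction the hydrogen whose bond breaks has no such stretch at the saddle point, and that stretch's zero-point energy comes off the barrier; all other modes together close again 4.2 kcal/mol of the gap of 5.8 kcal/mol that the modes above 2,500 cm-1 put between the two zero-point steps.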